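`c1cc([C+]([CH:5]=[CH2:8])[CH:9]=[CH2:6])co1>>c1cc(C2=[CH:9][CH2:6][CH2:8][CH+:5]2)co1`

`c1coc([C+]([CH:5]=[CH2:8])[CH:9]=[CH2:6])c1>>c1coc(C2=[CH:9][CH2:6][CH2:8][CH+:5]2)c1`

The two reactions drawn here belong to one class: read from left to right, each is a 4 pi electrocyclic ring closure of a pentadienyl cation.

One thing separates the two structures: which carbon of the furan ring carries the cationic chain. In the 3-furyl member that ring carbon has no bond to the ring oxygen; in the 2-furyl member it is bonded directly to the ring oxygen. Everything else is drawn alike, with the same labels. Each reactant is a five-carbon chain with a formal positive charge on its middle carbon. That middle carbon holds the furan ring and two vinyl arms, one made of C5 and C8, the other of C9 and C6, with C8 and C6 as the methylene ends. In both members one new bond forms, C8-C6, and nothing breaks. C8-C5 drops to a single bond, and so does C9-C6. The furan ring is the changed group, and it sits on the middle carbon, which is next to C5 and C9 and two bonds from C8 and C6. Each product holds a five-membered carbon ring. There the furan-bearing carbon is doubly bonded to C9, C5 carries the formal positive charge, and C6 and C8 are methylene groups.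

All barriers here are electronic energies from one level, B3LYP-D3(BJ)/def2-SVP; the geometries come from the gas phase for both media; at 1.0 kcal/mol or less a gap counts as too close to call; a barrier means, for both members, the height above the reactant at its lowest located minimum.

In the gas phase, the 3-furyl member has a barrier of 16.1 kcal/mol and the 2-furyl member one of 19.4 kcal/mol; the 3-furyl member's is the lower by 3.3 kcal/mol.

In a conductor-like polarizable continuum model of acetonitrile one finds a barrier of 12.5 kcal/mol for the 3-furyl member and of 16.2 kcal/mol for the 2-furyl member; the 3-furyl member's is the lower by 3.7 kcal/mol.

Between the gas phase and the conductor-like model of acetonitrile the two barriers move by -3.6 kcal/mol (the 3-furyl member) and -3.2 kcal/mol (the 2-furyl member); with its sign, as the 2-furyl member's barrier less the 3-furyl member's, the gap reads +3.3 kcal/mol and then +3.7 kcal/mol: a move of 0.4 kcal/mol.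

Over 44 counted pairs, made of 31 reactions of this class, the median size of a barrier's move is 2.4 kcal/mol, that of a gap's move 1.4 kcal/mol; 2.2 kcal/mol or less holds for eight of ten gaps; among the 39 pairs with a called gap in the gas phase the order is the same in the conductor-like model of acetonitrile for 34, the other way round for none and too close to call for 5; this pair is one of those counted.

Should a further pair of this class come up, what the gap is in the gas phase serves as the estimate in the conductor-like model of acetonitrile, and 2.2 kcal/mol is what eight of ten keep within; the barriers themselves move somewhat further: 2.4 kcal/mol in the median against 1.4 kcal/mol, less than twice as far; these numbers leave aside how near the continuum model comes to the truth.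

Worked on this pair: a move of 0.4 kcal/mol, within the 2.2 kcal/mol that eight of ten keep; the 3-furyl member has the lower barrier in the gas phase and in the conductor-like model of acetonitrile alike: the order holds.

How often such an estimate holds was counted on some computed cases of the class; for further cases it may hold less often.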